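How much does the barrier of this step differ if I keep the structures and only change the level of theory?

Start with the ring in which the bonds change, and read it off the reaction as drawn: `c1ccc([N+:7](=[CH2:4])[O-:9])cc1.CS[C:6]#[CH:2]>>CS[C:6]1=[CH:2][O:9][N:7](c2ccccc2)[CH2:4]1`. At the saddle point the reacting atoms form a ring of five atoms, running C4, N7, O9, C2, C6 and back to C4. The step drawn here, read from left to right, is a 1,3-dipolar cycloaddition of a nitrone to an alkyne.

Let us go through the structures slowly. On the left, C4 is a methylene end doubly bonded to N7. N7 carries the phenyl group and O9, with the positive formal charge on N7 and the negative one on O9. In the partner, C6 and C2 are joined by a triple bond; C6 holds the methylthio group and C2 a hydrogen. Two bonds form: C4-C6 and O9-C2. C4-N7 drops to a single bond, and C6-C2 ends as a double bond. The product is a five-membered ring with the phenyl group on N7 and the methylthio group on C6.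

So there are three things to ask. How high is the barrier to closing these two bonds? How far does that barrier differ from level to level? And what is the energy of the whole step at each level?

The saddle point and the minima on both sides were optimised at B3LYP-D3(BJ)/def2-SVP, the geometry's own level. The two other levels, B3LYP-D3(BJ)/6-31G(d) and ωB97X-D/6-311+G(d,p), are single points on those structures. I take them in that order: the same functional name with another basis set, then another functional name with another basis set.

We need one convention for all that comes: unless something else is named, barriers are counted from the separated molecules and given in electronic energy, in the gas phase, at B3LYP-D3(BJ)/def2-SVP.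

Take the shifts ahead of the barriers themselves, beginning with the other basis set. Going from B3LYP-D3(BJ)/def2-SVP to B3LYP-D3(BJ)/6-31G(d)//B3LYP-D3(BJ)/def2-SVP, in electronic energy in the gas phase, moves the barrier, counted from the separated molecules, by 0.6 kcal/mol: the two values count as about the same. Next comes the other functional name. Going from B3LYP-D3(BJ)/def2-SVP to ωB97X-D/6-311+G(d,p)//B3LYP-D3(BJ)/def2-SVP, in electronic energy in the gas phase, raises the barrier, counted from the separated molecules, by 5.9 kcal/mol.

Now for the barriers themselves, in the same order of levels. Level after level on the same structures (the saddle point and the minima on both sides, from B3LYP-D3(BJ)/def2-SVP), the barrier in electronic energy above the separated molecules in the gas phase reads 3.1 kcal/mol at B3LYP-D3(BJ)/def2-SVP, 2.5 kcal/mol at B3LYP-D3(BJ)/6-31G(d) and 9.0 kcal/mol at ωB97X-D/6-311+G(d,p).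

That leaves the two ends of the path, the separate reactants on the left and the product on the right. For the whole step, the calculation gives a -54.7 kcal/mol reaction energy in electronic energy between the separate, relaxed molecules of the two sides at B3LYP-D3(BJ)/def2-SVP in the gas phase. The first single point brings a -55.6 kcal/mol reaction energy in electronic energy between the separate, relaxed molecules of the two sides at B3LYP-D3(BJ)/6-31G(d)//B3LYP-D3(BJ)/def2-SVP in the gas phase. The second single point brings a -52.8 kcal/mol reaction energy in electronic energy between the separate, relaxed molecules of the two sides at ωB97X-D/6-311+G(d,p)//B3LYP-D3(BJ)/def2-SVP in the gas phase.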